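`CC(C)CC[S:4]C.C#C[CH2:5][Br:9]`

Notes for later, starting from the drawn structures. Sulfur S4 sits between a methyl group and an isopentyl chain, and the branching carbon of that chain stands third along from S4. C5 is a methylene carbon that carries Br9 on one side and the alkyne on the other. As drawn: `CC(C)CC[S:4]C.C#C[CH2:5][Br:9]>>C#C[CH2:5][S@@+:4](C)CCC(C)C.[Br-:9]`. S4-C5 forms and C5-Br9 breaks, which leaves a sulfonium cation and a bromide anion.

As drawn, from left to right, this step is a bimolecular alkylation of a sulfide by an alkyl halide to a sulfonium salt.

Now the forecast from structures alone. The forecaster reasoned that backside approach at C5 would be open, with no branching on that primary carbon. The neighbouring alkyne should lower the barrier compared with a simple primary alkyl bromide. Bromide should be a good leaving group. The forecaster judged the sulfur a moderately good, soft nucleophile, and it thought the distant branching would hardly get in the way. The polar continuum should stabilise the transition state as well as the separated ions. For the end of the step, the forecaster reasoned that the reaction would run downhill, because the ions should gain from the polar medium. It also argued that the new sulfur-carbon bond would be weaker than the lost carbon-bromine bond, and it thought the continuum would miss part of the pairing of the ions.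

Now the height of the climb, with the bookkeeping for everything below: barriers are counted from the separated molecules; unless something else is named they are given in electronic energy, in a conductor-like polarizable continuum model of acetonitrile, at ωB97M-V/def2-TZVP//B3LYP-D3(BJ)/ma-def2-SVP (with p functions on hydrogen); the geometries were optimised in that medium too. The calculation finds a barrier in electronic energy above the separated molecules at ωB97M-V/def2-TZVP//B3LYP-D3(BJ)/ma-def2-SVP (with p functions on hydrogen) in a conductor-like polarizable continuum model of acetonitrile that comes to 16.3 kcal/mol. On that height, the blind forecast of 18.0 kcal/mol for the barrier in electronic energy above the separated molecules at ωB97M-V/def2-TZVP//B3LYP-D3(BJ)/ma-def2-SVP (with p functions on hydrogen) in a conductor-like polarizable continuum model of acetonitrile came out 1.7 kcal/mol too high, which counts as a hit.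

Then I walk through the kinds of energy, zero-point energy coming up first: going from electronic energy to electronic energy with zero-point energy at B3LYP-D3(BJ)/ma-def2-SVP (with p functions on hydrogen) in a conductor-like polarizable continuum model of acetonitrile moves the barrier, counted from the separated molecules, by 0.0 kcal/mol, which counts as about the same. That leaves a barrier in electronic energy with zero-point energy above the separated molecules at ωB97M-V/def2-TZVP//B3LYP-D3(BJ)/ma-def2-SVP (with p functions on hydrogen) in a conductor-like polarizable continuum model of acetonitrile that comes to 16.3 kcal/mol. Enthalpy is the next stop, and going from electronic energy to enthalpy at B3LYP-D3(BJ)/ma-def2-SVP (with p functions on hydrogen) in a conductor-like polarizable continuum model of acetonitrile moves the barrier, counted from the separated molecules, by 0.4 kcal/mol, which counts as about the same. The saddle point then stands at a barrier in enthalpy above the separated molecules at ωB97M-V/def2-TZVP//B3LYP-D3(BJ)/ma-def2-SVP (with p functions on hydrogen) in a conductor-like polarizable continuum model of acetonitrile that comes to 16.7 kcal/mol.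

The next quantity is the one that enters a rate expression: the thermodynamic cost of reaching the saddle point at a given temperature and standard state. Going from electronic energy to free energy (harmonic, 1 atm) at B3LYP-D3(BJ)/ma-def2-SVP (with p functions on hydrogen) in a conductor-like polarizable continuum model of acetonitrile raises the barrier, counted from the separated molecules, by 10.4 kcal/mol. The figure to carry forward is a barrier in free energy (harmonic, 1 atm) above the separated molecules at ωB97M-V/def2-TZVP//B3LYP-D3(BJ)/ma-def2-SVP (with p functions on hydrogen) in a conductor-like polarizable continuum model of acetonitrile that comes to 26.7 kcal/mol.

The treatment of the low modes is the next knob: going from electronic energy to free energy (low modes after Grimme, 1 atm) at B3LYP-D3(BJ)/ma-def2-SVP (with p functions on hydrogen) in a conductor-like polarizable continuum model of acetonitrile raises the barrier, counted from the separated molecules, by 12.0 kcal/mol. With that treatment I note a barrier in free energy (low modes after Grimme, 1 atm) above the separated molecules at ωB97M-V/def2-TZVP//B3LYP-D3(BJ)/ma-def2-SVP (with p functions on hydrogen) in a conductor-like polarizable continuum model of acetonitrile that comes to 28.3 kcal/mol.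

The standard state comes after that, harmonic version to begin with: going from electronic energy to free energy (harmonic, 1 M) at B3LYP-D3(BJ)/ma-def2-SVP (with p functions on hydrogen) in a conductor-like polarizable continuum model of acetonitrile raises the barrier, counted from the separated molecules, by 8.5 kcal/mol. For that choice I write down a barrier in free energy (harmonic, 1 M) above the separated molecules at ωB97M-V/def2-TZVP//B3LYP-D3(BJ)/ma-def2-SVP (with p functions on hydrogen) in a conductor-like polarizable continuum model of acetonitrile that comes to 24.8 kcal/mol. Both choices at once: going from electronic energy to free energy (low modes after Grimme, 1 M) at B3LYP-D3(BJ)/ma-def2-SVP (with p functions on hydrogen) in a conductor-like polarizable continuum model of acetonitrile raises the barrier, counted from the separated molecules, by 10.1 kcal/mol. My entry for that pair is a barrier in free energy (low modes after Grimme, 1 M) above the separated molecules at ωB97M-V/def2-TZVP//B3LYP-D3(BJ)/ma-def2-SVP (with p functions on hydrogen) in a conductor-like polarizable continuum model of acetonitrile that comes to 26.4 kcal/mol.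

Where the step leads is the remaining question. The path ends with a reaction energy in electronic energy between the minima at the two ends of the path at B3LYP-D3(BJ)/ma-def2-SVP (with p functions on hydrogen) in a conductor-like polarizable continuum model of acetonitrile that comes to -12.0 kcal/mol. Those same minima give a reaction energy in electronic energy between the minima at the two ends of the path at ωB97M-V/def2-TZVP//B3LYP-D3(BJ)/ma-def2-SVP (with p functions on hydrogen) in a conductor-like polarizable continuum model of acetonitrile that comes to -12.2 kcal/mol. The separated species give a reaction energy in electronic energy between the separate, relaxed molecules of the two sides at ωB97M-V/def2-TZVP//B3LYP-D3(BJ)/ma-def2-SVP (with p functions on hydrogen) in a conductor-like polarizable continuum model of acetonitrile that comes to -8.2 kcal/mol. The blind forecast of -5.0 kcal/mol for the reaction energy in electronic energy between the separate, relaxed molecules of the two sides at ωB97M-V/def2-TZVP//B3LYP-D3(BJ)/ma-def2-SVP (with p functions on hydrogen) in a conductor-like polarizable continuum model of acetonitrile came out 3.2 kcal/mol too high.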